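Start with what is drawn: `[CH:4]#[N+:2][S-:6].C[C:8](C)=[CH:7]CC#N>>C[C:8]1(C)[CH:4]=[N:2][S:6][C@@H:7]1CC#N`. The small partner `[CH:4]#[N+:2][S-:6]` brings two ends, C4 and S6, and the alkene `C[C:8](C)=[CH:7]CC#N` brings its double bond between C8 and C7. You see two methyl groups on C8. You see a hydrogen and a cyanomethyl group on C7. Which bonds change? C4-C8 forms and S6-C7 forms. The product `CC1(C)C=NS[C@@H]1CC#N` has a five-membered ring.

Now the second member: `[CH:4]#[N+:2][S-:6].C[C:8](C)=[CH:7]c1ccccc1Cl>>C[C:8]1(C)[CH:4]=[N:2][S:6][C@@H:7]1c1ccccc1Cl`. What has been changed? Only the group on C7, which is now 2-chlorophenyl, joined through a ring carbon. The small partner and the two methyl groups stay as they were. Notice where the change sits: directly on C7, an atom that gains a bond.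

What would you expect from these structures alone? The forecaster reasoned that C7 would carry partial radical or cationic character in the transition state. An aryl ring on C7 should spread that character over the ring. The forecaster thought this would stabilize the transition state. The cyanomethyl group was thought to offer C7 no such delocalization. The forecaster expected the 2-chlorophenyl member to have the lower barrier, and it guessed a definite gap between the two.

What follows is electronic energy at ωB97M-V/def2-TZVP on geometries from B3LYP-D3(BJ)/def2-SVP in the gas phase wherever nothing else is named, with each barrier counted from the separated molecules. Take the order of the two barriers: the blind forecast that the 2-chlorophenyl member would have the lower barrier does not hold: the barrier in electronic energy above the separated molecules at ωB97M-V/def2-TZVP//B3LYP-D3(BJ)/def2-SVP in the gas phase for the 2-chlorophenyl member, 12.0 kcal/mol, is higher than that for the cyanomethyl member, 10.6 kcal/mol. The blind forecast of 2.0 kcal/mol for the gap by which the 2-chlorophenyl member would lie below the other, both barriers taken in electronic energy above the separated molecules at ωB97M-V/def2-TZVP//B3LYP-D3(BJ)/def2-SVP in the gas phase, came out 3.4 kcal/mol too large. And from one member to the other, what has the change on C7 done? The barrier in electronic energy above the separated molecules at ωB97M-V/def2-TZVP//B3LYP-D3(BJ)/def2-SVP in the gas phase of the 2-chlorophenyl member lies 1.4 kcal/mol above that of the cyanomethyl member.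

Now go to the transition state of each member. The charges are IAO charges and the bond orders are of Wiberg's kind, in the IAO basis, at B3LYP-D3(BJ)/def2-SVP. How far have C4-C8 and S6-C7 come, and what charges sit on the four atoms they join? The two members are about the same in the mean share of their change in bond order that the two forming bonds have made, the charge on C4, the charge on S6, the charge on C8 and the charge on C7, all at the transition state. Where on the path do you stand at that point? The transition state is early in both members. How evenly do C4-C8 and S6-C7 change in each member? The synchronicity at the transition state of the 2-chlorophenyl member, 0.82, is smaller than that at the transition state of the cyanomethyl member, 0.91.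

Where does the step end? The reaction energy in electronic energy between the separate, relaxed molecules of the two sides at ωB97M-V/def2-TZVP//B3LYP-D3(BJ)/def2-SVP in the gas phase for the cyanomethyl member, -52.1 kcal/mol, and that for the 2-chlorophenyl member, -51.7 kcal/mol, are about the same. What about the method that supplied the geometries? The barrier in electronic energy above the separated molecules at B3LYP-D3(BJ)/def2-SVP in the gas phase for the cyanomethyl member, 5.8 kcal/mol, and that for the 2-chlorophenyl member, 5.9 kcal/mol, are about the same.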